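Start with the frontier orbitals of the two molecules, named here by their structures: partner A is `[CH:1]#[C:4]c1ccccc1F`, which bears C1 and C4, and partner B is `C[B:3](C)[Cl:9]`, which bears B3 and Cl9. What follows is electronic energy at ωB97M-V/def2-TZVP on geometries from B3LYP-D3(BJ)/def2-SVP in the gas phase, with each barrier counted from the complex of the two partners, wherever nothing else is named. The calculation places the HOMO of partner A at -6.7 eV at B3LYP-D3(BJ)/def2-SVP and the LUMO of partner A at -1.3 eV at B3LYP-D3(BJ)/def2-SVP. Opposite them stand the HOMO of partner B at -7.8 eV at B3LYP-D3(BJ)/def2-SVP and the LUMO of partner B at -0.7 eV at B3LYP-D3(BJ)/def2-SVP.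

Which filled orbital lies closer to the empty orbital of the other molecule? The gap from the HOMO of partner B to the LUMO of partner A at B3LYP-D3(BJ)/def2-SVP, 6.5 eV, is larger than the gap from the HOMO of partner A to the LUMO of partner B at B3LYP-D3(BJ)/def2-SVP, 6.0 eV.

What do the two molecules have to do to each other? The step as drawn is `Fc1ccccc1[C:4]#[CH:1].C[B:3](C)[Cl:9]>>C[B:3](C)/[CH:1]=[C:4](/c1ccccc1F)[Cl:9]`. As drawn, from left to right, this step is a haloboration of an alkyne, boron and the halogen adding to one side over four centres. Two bonds form, C1-B3 and C4-Cl9, and one breaks, B3-Cl9. The triple bond C1-C4 drops to a double bond. C1 carries a hydrogen, C4 carries the fluorinated benzene ring, and B3 keeps its two methyl groups. Does the chlorine reach C4 as boron reaches C1, or does one new bond run ahead of the other?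

By bond order is meant the Wiberg bond order in the IAO basis, by charge the IAO charge, at B3LYP-D3(BJ)/def2-SVP. How long are the three bonds at the saddle point? The optimised structure has lengths of 1.66 Å for C1-B3 and 2.48 Å for C4-Cl9 and 2.05 Å for B3-Cl9 at the transition state.

Which of the two new bonds has come further? At the transition state, C4-Cl9 is less advanced than C1-B3: C1-B3 has made 71% of its change in bond order at the transition state, while C4-Cl9 has made 23% of its change in bond order.

And the bond that has to break? B3-Cl9 has made 42% of its change in bond order, and at the transition state, B3-Cl9 is further along than C4-Cl9. The step as a whole carries a synchronicity of 0.72 at the transition state.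

Where on the path does this point lie? The three forming and breaking bonds have made 45% of their change in bond order on average at the transition state, and the transition state is central.

Which partner gives electrons on the way there? In the calculation, partner A has given up 0.34 e of charge at the transition state, and partner B has taken up 0.34 e of charge at the transition state.

What does it cost to bend each partner into shape? The electronic distortion energy of partner A at B3LYP-D3(BJ)/def2-SVP in the gas phase, 18.8 kcal/mol, is smaller than that of partner B, 30.9 kcal/mol. Against that cost stands an electronic interaction energy of -38.7 kcal/mol between the two distorted partners at the transition state at B3LYP-D3(BJ)/def2-SVP in the gas phase.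

How high is the climb from the complex? The calculation arrives at a 19.9 kcal/mol barrier in electronic energy above the complex of the two partners at ωB97M-V/def2-TZVP//B3LYP-D3(BJ)/def2-SVP in the gas phase.

Where does the step end? Its balance is a reaction energy that comes to -5.7 kcal/mol in electronic energy between the minima at the two ends of the path at ωB97M-V/def2-TZVP//B3LYP-D3(BJ)/def2-SVP in the gas phase.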